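Notes to self on `[H]/[N:3]=[CH:1]/[CH:6](C)[C:5]#N.C[OH:2]>>C[O:2][CH:6](C)[CH:1]([C:5]#N)[NH2:3]`. On seeing the structures, the forecaster thought of a cyano group shifting between neighbouring carbons while methanol adds. The forecaster pictured a bridged arrangement in which the cyano carbon would sit roughly evenly between the carbon it leaves and the imine carbon. It reasoned that bond making and bond breaking should balance, so the transition state was expected to be central. The forecaster argued that the cyano group could bridge two carbons through its linear pi system, and it thought that the carbon being vacated would be helped by its methyl group and by the incoming oxygen lone pair. The forecaster judged the imine nitrogen a good acceptor for the proton. Against that, the forecaster reasoned that a neutral, uncatalysed gas-phase step that breaks two sigma bonds and makes three others should suffer from poor orbital alignment, so it expected a demanding climb. On lengths, the forecaster expected the new carbon-carbon contact to be the tighter of the two heavy-atom contacts, since it thought the oxygen attack would be marginally less advanced than the cyano shift.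

What the drawings themselves say. The reactants are `[H]/[N:3]=[CH:1]/[CH:6](C)[C:5]#N` and `C[OH:2]`, and the product is the single molecule `C[O:2][CH:6](C)[CH:1]([C:5]#N)[NH2:3]`. In the reactant C5 is bonded to C6, and in the product it is bonded to C1. Between the two pictures C1-C5 forms, C6-O2 forms, N3-H2 forms, C6-C5 breaks and O2-H2 breaks. C1-N3 drops to a single bond. The reacting atoms make a ring of six at the saddle point.

Geometry next. At the saddle point the calculation gives lengths of 2.25 Å for C1-C5 and 2.04 Å for C6-O2 and 1.09 Å for N3-H2 and 2.08 Å for C6-C5 and 1.57 Å for O2-H2 at the transition state.

A convention for what comes next: charges are IAO charges and bond orders are Wiberg bond orders in the IAO basis, at B3LYP-D3(BJ)/def2-SVP on the data set's geometries. For the proton hand-over the calculation gives a bond order of 0.68 for N3-H2 at the transition state and a bond order of 0.21 for O2-H2. On these two: O2-H2 and N3-H2 are about equally far along at the transition state. For the two bonds at C6, at the transition state, C6-O2 is less advanced than C6-C5. On the two new heavy-atom bonds: the bond order of C1-C5 at the transition state, 0.20, is smaller than that of C6-O2, 0.38. In shares of change, C1-C5 has made 19% of its change in bond order at the transition state, and C6-O2 has made 40% of its change in bond order. The forecaster's guess on the order of these contacts did not hold: C6-O2 is both tighter and further along than C1-C5. Averaged over the set, the several forming and breaking bonds have made 55% of their change in bond order on average. The imine bond comes out with a bond order of 1.63 for C1-N3. For charges the calculation gives O2 with a charge of -0.60 e and H2 with a charge of 0.30 e.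

Now the energies, convention before numbers: barriers are counted from the separate reactants, each as the data set optimised it on its own; unless something else is named they are given in electronic energy, in the gas phase, at B3LYP-D3/TZVP. The energies are the RGD1 data set's own, at B3LYP-D3/TZVP; the set assigned the saddle point to this reaction with a trained classifier and reports no path followed from it at a DFT level; bond orders and charges are ours, at B3LYP-D3(BJ)/def2-SVP on the data set's geometries. The calculation gives a barrier in electronic energy at B3LYP-D3/TZVP in the gas phase (above the separate reactants, each as the data set optimised it on its own) that comes to 69.8 kcal/mol. Between the two sides it gives a reaction energy in electronic energy at B3LYP-D3/TZVP in the gas phase (between the molecules of the two sides, each as the data set optimised it on its own) that comes to -13.3 kcal/mol. For the way back it gives a reverse barrier of 83.1 kcal/mol in electronic energy at B3LYP-D3/TZVP in the gas phase (above the product as the data set optimised it on its own).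

Verdicts, item by item. On the barrier: the blind forecast of 45.0 kcal/mol for the barrier in electronic energy at B3LYP-D3/TZVP in the gas phase (above the separate reactants, each as the data set optimised it on its own) came out 24.8 kcal/mol too low. On the position of the saddle point: the blind forecast that the transition state would be central holds: the saddle point is central. On the new carbon-carbon contact: the blind forecast of 2.00 Å for C1-C5 at the transition state came out 0.25 Å too short. On the new carbon-oxygen contact: the forecast of 2.10 Å for C6-O2 came out 0.06 Å too long, which counts as a hit.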